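`C[C:7]([CH:5]=O)=[CH2:8]`

Read the drawing first: C5 is an aldehyde carbon, double-bonded to oxygen and carrying H5, and it hangs on C7, which also bears a methyl group and is double-bonded to the methylene end C8: `C[C:7]([CH:5]=O)=[CH2:8]>>C[C:7](=[C:5]=O)[CH3:8]`.

The bonds that change in this step: a carbon-hydrogen bond forms, a carbon-hydrogen bond breaks, a carbon-carbon single bond becomes a double bond and a carbon-carbon double bond becomes a single bond; the members of its class, steps that start from one molecule, drawn from a public data set and recomputed here, share this pattern. For the class it counts which bonds change and which of them share an atom, nothing else in the molecule; no member has more than 8 non-hydrogen atoms.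

The reactant, `[CH2:8]=[C:7](C)[CH:5]=O`, is methacrolein, and the step is an isomerisation of that one molecule. C7 carries no hydrogen as drawn, C8 carries two, and H5 is the single hydrogen on C5. The C5-H5 bond breaks and the C8-H5 bond forms, which carries H5 to the other end of the three-carbon chain C5, C7, C8. C7-C5 rises to a double bond, and C7-C8 drops to a single bond. At the saddle point C5, C7, C8 and H5 form a ring of four atoms. New in the product, `C[C:7]([CH3:8])=[C:5]=O`, dimethylketene, is the cumulated run of double bonds from C7 through C5 to oxygen: C5 now bears just that oxygen and C7, C8 has become a methyl group, and C7 bears two methyl groups.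

Counted from the minimum at the reactant end of the path: electronic energies, gas phase, geometries from B3LYP-D3(BJ)/def2-SVP throughout. At B3LYP/def2-SVP this step's barrier is 71.3 kcal/mol, at B3LYP-D3(BJ)/def2-SVP 71.6 kcal/mol: a move by +0.3 kcal/mol. The 194 steps of its class computed alike show -0.1 kcal/mol in the median for that change, eight of ten between -0.6 kcal/mol and +0.3 kcal/mol: this step lies at the upper edge of that span. In the median the class hardly moves, by -0.1 kcal/mol: what matters is the allowance; what carries over to a next step computed alike is the barrier at B3LYP/def2-SVP plus the class's median, with an allowance of 0.5 kcal/mol, as an estimate of the barrier at B3LYP-D3(BJ)/def2-SVP: it held in eight of ten or more of these steps. Taken as it is, this step's barrier at B3LYP/def2-SVP misses the one at B3LYP-D3(BJ)/def2-SVP by 0.3 kcal/mol; the sum with the median, 71.2 kcal/mol, is 0.4 kcal/mol off, within the allowance; here the barrier at B3LYP/def2-SVP taken as it is lies nearer than the sum. This step is itself among the 194 steps counted.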